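`NC(N)[NH:9][CH3:2].[NH:1]=[CH2:8]`

At the saddle point the reacting atoms form a ring of four, N9, C2, N1 and C8 in that order round it, and the reaction that passes through them is `NC(N)[NH:9][CH3:2].[NH:1]=[CH2:8]>>NC(N)[NH:9][CH2:8][NH:1][CH3:2]`. In this step two carbon-nitrogen bonds form, a carbon-nitrogen bond breaks and a carbon-nitrogen double bond becomes a single bond; the steps of its class, steps that start from two molecules, taken from a public data set and computed anew, all share this pattern of bonds between the same elements. The sorting looks at the changing bonds and at which of them share an atom, at nothing beyond in the molecules; the members hold up to 10 non-hydrogen atoms.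

One molecule, `[CH3:2][NH:9]C(N)N`, has a central carbon that bears one hydrogen and three nitrogens: two amino groups and N9. N9 bears one hydrogen and the methyl carbon C2, with its three hydrogens. The other molecule, `[CH2:8]=[NH:1]`, has two non-hydrogen atoms: the methylene carbon C8, double-bonded to N1, which bears one hydrogen. At the methyl carbon, C2-N9 breaks and C2-N1 forms. At the methylene carbon, C8-N9 forms and C8-N1 drops to a single bond, in the same step. In the product `[CH3:2][NH:1][CH2:8][NH:9]C(N)N`, C8 is a methylene link between N9 and N1; N1 bears C2 and one hydrogen, and N9 bears the central carbon, C8 and one hydrogen.

Both barriers count from the separated molecules, at B3LYP-D3(BJ)/def2-SVP in the gas phase, with geometries and harmonic frequencies of that level; in this class two molecules meet at the saddle point. Zero-point energy is what a molecule's vibrations keep at absolute zero; a barrier takes in its change from starting point to saddle point. This step's barrier: 70.3 kcal/mol in electronic energy, 70.7 kcal/mol with zero-point energy; the correction is +0.4 kcal/mol. In the 102 steps counted for this class the median correction is +1.2 kcal/mol, four in five from +0.1 kcal/mol to +1.9 kcal/mol; this step's correction lies inside that range. To estimate a further step of this class, add 1.2 kcal/mol to its electronic barrier and expect to be within 1.1 kcal/mol, as for at least four in five counted steps. The rule's answer for this step is 71.5 kcal/mol, the calculated barrier 70.7 kcal/mol; they part by 0.8 kcal/mol: inside the margin.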